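Which bonds have to change when these two molecules combine in `CO[C:2](C)=[C:4]=O.COC(=O)[CH:5]=[O:7]>>COC(=O)[C@H:5]1[C@:2](C)(OC)[C:4](=O)[O:7]1`?

The step drawn here, read from left to right, is a [2+2] cycloaddition of a ketene with a carbonyl compound to a beta-lactone.

Let us start with the bonds, because everything else hangs on them. Two bonds form between the molecules: C2-C5 forms, and C4-O7 forms. Nothing on the list breaks outright. Two double bonds stay in place as single bonds: C2-C4 drops to a single bond, and C5-O7 drops to a single bond.

Now take the molecules one at a time, so that you can see where those labels sit. The ketene `CO[C:2](C)=[C:4]=O` has a chain of two adjacent double bonds. C2 is double-bonded to C4, and C4 is double-bonded to an unlabelled oxygen, which remains on C4 throughout. C2 carries a methoxy group and a methyl group, and it has no hydrogen. C4 has no further substituent.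

The partner `COC(=O)[CH:5]=[O:7]` is an aldehyde. C5 is double-bonded to O7 and carries one hydrogen and a methyl ester group. That ester group has a carbonyl of its own, but none of its bonds appears among the changes, and the same goes for the methoxy group on C2.

Now read the product, `COC(=O)[C@H:5]1[C@:2](C)(OC)[C:4](=O)[O:7]1`. The two new bonds close a four-membered ring of C2, C4, O7 and C5. O7 is the ring oxygen, joining C4 to C5, and C4 is the ring's carbonyl carbon. C2 and C5 are neighbours in the ring, and each is drawn as a stereocentre: C2 with its methyl and methoxy groups, C5 with its hydrogen and ester group.

B3LYP-D3(BJ)/def2-SVP, gas phase, for energies, geometries and harmonic frequencies alike; in this class two molecules meet at the saddle point, and both barriers count from the separated molecules.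

The energy that vibrations keep at absolute zero, the zero-point energy, differs between starting point and saddle point: that difference is added.

The barrier goes from 7.0 kcal/mol in electronic energy to 8.6 kcal/mol with zero-point energy: by +1.6 kcal/mol.

In the 380 reactions counted for this class the median correction is +1.6 kcal/mol, four in five from +1.2 kcal/mol to +1.9 kcal/mol.

A margin of 0.4 kcal/mol around the electronic barrier plus 1.6 kcal/mol took in at least four in five of these reactions: keep it for a further reaction.

Here: 7.0 kcal/mol plus 1.6 kcal/mol makes 8.6 kcal/mol, against 8.6 kcal/mol computed: 0.0 kcal/mol apart, inside the margin.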